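Note to self: read the groups at the reacting atoms off the drawing, then the bonds: `[CH:8]#[N+:9][NH-:5].c1coc([CH:1]=[O:4])n1>>c1coc([C@@H:1]2[NH:5][N:9]=[CH:8][O:4]2)n1`.

The step drawn here, read from left to right, is a 1,3-dipolar cycloaddition of a nitrile imine to a carbonyl group.

Left side, two molecules. The nitrile imine `[CH:8]#[N+:9][NH-:5]` is a three-atom chain, C8, N9, N5, with one hydrogen on each end atom and nothing else on them; N9 carries the formal plus charge and N5 the formal minus charge. The other molecule, `c1coc([CH:1]=[O:4])n1`, is an aldehyde: C1 carries one hydrogen, is double-bonded to O4, and bears an oxazole ring, attached at the ring carbon between the ring oxygen and the ring nitrogen. Right side, one molecule with no formal charges: `c1coc([C@@H:1]2[NH:5][N:9]=[CH:8][O:4]2)n1`. Two bonds form: C8-O4 joins the carbon end of the chain to the carbonyl oxygen, and N5-C1 joins the nitrogen end of the chain to the carbonyl carbon. These close a new five-membered ring of C1, N5, N9, C8 and O4. No bond breaks outright as drawn. The C8-N9 triple bond drops to a double bond, and the O4-C1 double bond drops to a single bond. C1 is a stereocentre in the product, and the drawing gives one configuration of it.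

The class is one in which two molecules become one; the two reaction energies told here are taken between the separate, relaxed molecules of the two sides, as the product side's energy less the reactant side's; a single level serves throughout, B3LYP-D3(BJ)/def2-SVP in the gas phase, for geometries and harmonic frequencies too; free energies are for ideal gases at 298.15 K, each species at 1 atm. The correction of this step is +17.6 kcal/mol: its reaction energy is -49.2 kcal/mol in electronic energy and -31.6 kcal/mol in free energy. +13.2 kcal/mol is the entropy term by itself: two freely moving molecules have become one, which trades translation and rotation for vibration; the rest of the correction, +4.4 kcal/mol, is zero-point energy and thermal enthalpy. Over 22,021 computed steps of every class in which two molecules become one (up to 28 non-hydrogen atoms), the corrections have their median at +18.1 kcal/mol; +16.1 kcal/mol to +19.7 kcal/mol holds four in five; a step of an unknown class can go by this: add 18.1 kcal/mol to its electronic reaction energy, give or take 2.0 kcal/mol. That count is mostly of cycloadditions, though, and a whole class of any kind can lie outside its margin, often at about 15 kcal/mol. Set apart as this class, 67 counted steps show a median correction of +19.0 kcal/mol, with +17.7 kcal/mol to +20.1 kcal/mol for four in five; the step told here stands under that range. The finer rule puts the reaction energy in free energy of a further step of the class at its electronic reaction energy plus 19.0 kcal/mol, margin 1.3 kcal/mol (how far that range reaches from its median); neither margin says how accurate a reaction energy is at this level: each measures the spread of the correction. This step by the coarser rule: -31.1 kcal/mol, against -31.6 kcal/mol from the calculation, a gap of 0.5 kcal/mol, inside that rule's margin of 2.0 kcal/mol. The class's rule on this step: -49.2 kcal/mol plus 19.0 kcal/mol gives -30.2 kcal/mol, 1.4 kcal/mol from the computed -31.6 kcal/mol, outside the class's margin of 1.3 kcal/mol; on this step the rule by the count of molecules is the closer of the two.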